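Start with what sits on the reacting atoms. In `CC[C:3]#[N+:1][N-:7]C.C[C:8]#[CH:9]>>CC[c:3]1[n:1][n:7](C)[c:8](C)[cH:9]1` the atoms C3, N1 and N7 stand in a row in one molecule, and C8 and C9 share the triple bond of the other. To fix the names, partner A is `CC[C:3]#[N+:1][N-:7]C`, which bears N1, C3 and N7, and partner B is `[CH:9]#[C:8]C`, which bears C8 and C9. C3 carries an ethyl group, N7 carries a methyl group and the formal negative charge, and N1 between them carries the formal positive charge. C8 bears a methyl group, while C9 has only a hydrogen. Two new bonds are needed: C3-C9 forms and N7-C8 forms. That closes a ring of five atoms in the product `CCc1cc(C)n(C)n1`.

Now the expectations from the structures alone. The forecaster reasoned that the carbon end of the three-atom unit is the more nucleophilic and more open end. It reasoned that the nitrogen end is more electronegative and shielded by its methyl group. On the alkyne side the forecaster thought the unsubstituted carbon would be the easier one to approach. From this the forecaster expected the carbon-carbon contact to be the shorter one at the saddle point, and expected that bond to be further along in bond order. The barrier should be low in the forecaster's view, since it thought both partners reactive and the product strongly stabilised.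

On to the geometry. The optimised saddle point, a ring of five reacting atoms, shows 2.31 Å for C3-C9 and 2.51 Å for N7-C8 at the transition state. For the carbon-carbon distance, the forecast of 2.20 Å for C3-C9 is 0.11 Å shorter than the calculated value and counts as a hit. The forecast of 2.50 Å for N7-C8 is 0.01 Å shorter than the calculated value and counts as a hit.

How far has each bond come? A note on definitions: the charges are IAO charges and the bond orders are of Wiberg's kind, in the IAO basis, at B3LYP-D3(BJ)/def2-SVP. In these terms C3-C9 stands at 17% of its change in bond order at the transition state, and N7-C8 stands at 13% of its change in bond order. The blind forecast that C3-C9 would be further along than N7-C8 at the transition state stays open: the calculation does not settle it. Where the saddle point lies between the two ends: the saddle point is early.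

What does it cost to get the partners into shape? Convention for my energies: energies are given in electronic energy at M06-2X/def2-TZVP//B3LYP-D3(BJ)/def2-SVP in the gas phase, unless something else is named, and a barrier is counted from the separated molecules. Splitting the climb into its parts, the 9.7 kcal/mol of electronic energy to distort partner A, the 4.9 kcal/mol of electronic energy to distort partner B and the electronic interaction energy of -9.7 kcal/mol between them add up to the barrier of 4.9 kcal/mol in electronic energy above the separated molecules at B3LYP-D3(BJ)/def2-SVP in the gas phase.

Finally the height itself. The calculation finds a barrier of 9.8 kcal/mol in electronic energy above the separated molecules at M06-2X/def2-TZVP//B3LYP-D3(BJ)/def2-SVP in the gas phase. Verdict on the height: the blind forecast of 12.0 kcal/mol for the barrier in electronic energy above the separated molecules at M06-2X/def2-TZVP//B3LYP-D3(BJ)/def2-SVP in the gas phase lies 2.2 kcal/mol over the calculated value. The step ends with a reaction energy of -108.3 kcal/mol in electronic energy between the separate, relaxed molecules of the two sides at M06-2X/def2-TZVP//B3LYP-D3(BJ)/def2-SVP in the gas phase.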